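The step as drawn is `C=[C:7]1[CH-:1][C:5](C)(C)[NH2+:6]1>>C=[C:7]([CH:1]=[C:5](C)C)[NH2:6]`. In this step a carbon-nitrogen bond breaks and a carbon-carbon single bond becomes a double bond; the steps of its class, steps that start from one molecule, taken from a public data set and computed anew, all share this pattern of bonds between the same elements. For the class it counts which bonds change and which of them share an atom, nothing else in the molecule; no member has more than 10 non-hydrogen atoms.

C5-N6 has to break and C5-C1 rises to a double bond; between atoms that start apart, no bond forms. The reactant `C=[C:7]1[CH-:1][C:5](C)(C)[NH2+:6]1` is a four-membered ring of C7, C1, C5 and N6. C1 and N6 stand across the ring from each other, each joined to both C5 and C7. C7 carries a methylene end through a double bond outside the ring. C1 bears one hydrogen and the formal negative charge. N6 bears two hydrogens and the formal positive charge, so the molecule as a whole is neutral. C5, the carbon that has to let go of nitrogen, carries two methyl groups and no hydrogen. The product `C=[C:7]([NH2:6])[CH:1]=[C:5](C)C` is an open chain with no formal charges. New in it is the double bond between C1 and C5, which leaves C5 with no bond to nitrogen and C1 with its one hydrogen and no charge. N6 is now a neutral amino group on C7 alone, and the chain is a diene, with its two double bonds linked through C7 and C1.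

On geometries from B3LYP-D3(BJ)/def2-SVP throughout: electronic energies in the gas phase, with barriers from the minimum at the reactant end of the path. The barrier of this step: 7.6 kcal/mol at B3LYP-D3(BJ)/def2-SVP; 9.6 kcal/mol at ωB97M-V/def2-TZVP; the move, +2.0 kcal/mol. The 87 steps of its class computed alike show +2.2 kcal/mol in the median for that change, eight of ten between +0.6 kcal/mol and +4.3 kcal/mol: this step lies inside that span. With the median of the class added, the barrier at B3LYP-D3(BJ)/def2-SVP met the one at ωB97M-V/def2-TZVP within 2.1 kcal/mol in eight of ten or more of the counted steps; the same sum and allowance serve for a next step computed alike. On this step itself the barrier at B3LYP-D3(BJ)/def2-SVP lies 2.0 kcal/mol from the one at ωB97M-V/def2-TZVP; the median added brings it to 9.8 kcal/mol, 0.2 kcal/mol away: within the allowance. The 87 steps counted include this step.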